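Which bonds have to be made and broken, and between which named atoms, can be read from the drawing: `CN1[C:2](=[O:5])N[C:3](O)([OH:8])[CH2:7]1>>CN1[C:2](N[C:3](O)=[O:8])([OH:5])[CH2:7]1`. The steps classed with this one are steps that start from one molecule, taken from two public data sets and computed anew; they share one pattern of bonds with it: a carbon-carbon bond forms, a hydrogen-oxygen bond forms, a carbon-carbon bond breaks, a hydrogen-oxygen bond breaks, a carbon-oxygen single bond becomes a double bond and a carbon-oxygen double bond becomes a single bond. For the class it counts which bonds change and which of them share an atom, nothing else in the molecule; no member has more than 10 non-hydrogen atoms.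

C7-C2 and O5-H8 have to form; C3-C7 and O8-H8 have to break. The reactant is a five-membered cyclic urea. C2 is its carbonyl carbon, double-bonded to O5 and bonded to two ring nitrogens, one carrying a methyl group and the other a hydrogen. C7 is a methylene carbon between the methylated nitrogen and C3. C3 is bonded to the other ring nitrogen and bears two hydroxyl groups, one of them O8 with its hydrogen H8. C2-O5 drops to a single bond, and C3-O8 rises to a double bond. At the saddle point the reacting atoms form a ring of six atoms: C2, O5, H8, O8, C3 and C7. The product has a new three-membered ring, an aziridine, made of C2, C7 and the methylated nitrogen. C2 now bears the hydroxyl group O5-H8 and the former ring nitrogen, whose C3 is a carbamic acid carbon with a hydroxyl group and a double bond to O8.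

Barriers from the minimum at the reactant end of the path, in electronic energy, in the gas phase, on geometries optimised at B3LYP-D3(BJ)/def2-SVP. This step's barrier reads 89.1 kcal/mol at B3LYP-D3(BJ)/def2-SVP and 91.0 kcal/mol at ωB97M-V/def2-TZVP, a move by +1.9 kcal/mol. The class's own record, 178 steps computed alike: a median move of +4.3 kcal/mol, eight of ten from +1.9 kcal/mol to +7.0 kcal/mol: this step lies at the lower edge of that span. To estimate the barrier at ωB97M-V/def2-TZVP of a next step computed alike, take its barrier at B3LYP-D3(BJ)/def2-SVP, add the median of the class and keep 2.7 kcal/mol as allowance; eight of ten or more of the counted steps lay inside. Taken as it is, this step's barrier at B3LYP-D3(BJ)/def2-SVP misses the one at ωB97M-V/def2-TZVP by 1.9 kcal/mol; the class's median added gives a sum of 93.4 kcal/mol, 2.4 kcal/mol away: within the allowance; for this one step adding the median widens the miss. This step belongs to the 178 steps counted.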